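The groups at the reacting atoms can be read off the drawing: `CC(=O)[CH:2]=[N+:8]=[N-:7].COC[C:6](C)=[S:4]>>COC[C@@:6]1(C)[N:7]=[N:8][C@H:2](C(C)=O)[S:4]1`. As drawn, from left to right, this step is a 1,3-dipolar cycloaddition of a diazo compound to a thiocarbonyl group.

In the diazo compound, C2 carries one hydrogen and an acetyl group, whose carbonyl carbon is bonded directly to C2. C2 is also bonded to N8, which has the formal positive charge, and N8 is bonded to the terminal N7, which has the formal negative charge. In the thioketone, the thiocarbonyl carbon C6 carries a methyl group and a methoxymethyl group, and its double bond goes to S4. The ether oxygen of the methoxymethyl group stands one carbon away from C6. Two bonds form: C2-S4 joins the diazo carbon to sulfur, and N7-C6 joins the terminal nitrogen to the thiocarbonyl carbon. C2-N8 drops to a single bond, and S4-C6 drops to a single bond. The product is a five-membered ring of C2, S4, C6, N7 and N8, with no formal charges. C2 and C6 are stereocentres in the product as drawn.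

As its zero a barrier has the separated molecules; a solvent model enters by single points alone, on the geometries optimised in the gas phase; all barriers rest on electronic energies from B3LYP-D3(BJ)/def2-SVP. For this step a barrier of 4.7 kcal/mol in the gas phase stands beside one of 5.8 kcal/mol in a conductor-like polarizable continuum model of toluene; that makes a shift of +1.1 kcal/mol. Taking the 46 counted steps of the class together, this change of medium moves the barrier by +0.9 kcal/mol in the median; +0.4 kcal/mol to +1.4 kcal/mol covers eight of ten steps; this step belongs to those counted and lies within that span. If a further step of this class is in question, the barrier in the gas phase plus 0.9 kcal/mol serves as the estimate of the one in the conductor-like model of toluene, plus or minus 0.5 kcal/mol, the span's greatest distance from the median; what the margin covers is the shift's spread among the counted steps, not a model's error; with 0.5 kcal/mol of margin on 0.9 kcal/mol, eight cases of ten share the sign of the shift, while its size runs from +0.4 kcal/mol to +1.4 kcal/mol. Taking this step as the case, 4.7 kcal/mol plus 0.9 kcal/mol is 5.6 kcal/mol, and the calculation in the conductor-like model of toluene has 5.8 kcal/mol, and that leaves 0.2 kcal/mol, inside the margin; without the 0.9 kcal/mol of the rule the gap is 1.1 kcal/mol.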